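One bond has to form and two have to break in `C[CH:5]([CH3:3])[S@@:9](C)=[N:8]C(=O)c1ccc(C#N)cc1>>C[CH:5]=[CH2:3].C[S:9][NH:8]C(=O)c1ccc(C#N)cc1`: H3-N8 forms, and H3-C3 and C5-S9 break. Read the left side from the sulfur. S9 carries a methyl group, the isopropyl group through C5, and a double bond to N8. N8 in turn carries the benzoyl group with its cyano substituent. C3 is a methyl carbon of the isopropyl group, bonded to C5, and H3 is one of its hydrogens.

Now the right side. C3-C5 rises to a double bond, which gives `[CH2:3]=[CH:5]C`. The former H3 sits on N8 in `C[S:9][NH:8]C(=O)c1ccc(C#N)cc1`, and S9 keeps its methyl group and its bond to N8, which drops to a single bond.

The step drawn here, read from left to right, is a syn elimination of a sulfilimine over five centres, the nitrogen taking the beta hydrogen, giving an alkene and a sulfenamide.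

How high is the barrier to this step, and what number does each level of theory give for it? The saddle point and the minima on both sides were optimised at B3LYP-D3(BJ)/def2-SVP, in the gas phase. Each other level here is a single point on those geometries. For the energies that come now, unless something else is named, barriers are counted from the reactant at its lowest located minimum and given in electronic energy, in the gas phase, at B3LYP-D3(BJ)/def2-SVP.

What does the level of the optimisation itself give? The calculation finds a 24.0 kcal/mol barrier in electronic energy above the reactant at its lowest located minimum at B3LYP-D3(BJ)/def2-SVP in the gas phase.

And the two single points on that saddle point and its minima? The first of them yields a 31.4 kcal/mol barrier in electronic energy above the reactant at its lowest located minimum at M06-2X/6-311+G(d,p)//B3LYP-D3(BJ)/def2-SVP in the gas phase. The second yields a 34.3 kcal/mol barrier in electronic energy above the reactant at its lowest located minimum at ωB97X-D/def2-TZVP//B3LYP-D3(BJ)/def2-SVP in the gas phase.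

What separates the two sides of the drawn equation, the reactant on the left and the alkene with the sulfenamide on the right? The optimisation level itself returns a reaction energy that comes to 2.4 kcal/mol in electronic energy between the separate, relaxed molecules of the two sides at B3LYP-D3(BJ)/def2-SVP in the gas phase. The first single point comes out with a reaction energy that comes to 2.5 kcal/mol in electronic energy between the separate, relaxed molecules of the two sides at M06-2X/6-311+G(d,p)//B3LYP-D3(BJ)/def2-SVP in the gas phase. The second comes out with a reaction energy that comes to 5.6 kcal/mol in electronic energy between the separate, relaxed molecules of the two sides at ωB97X-D/def2-TZVP//B3LYP-D3(BJ)/def2-SVP in the gas phase.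

What remains open is the size and direction of each shift in the barrier, taken against the level of the optimisation and in the order used so far. For the first single point, set against B3LYP-D3(BJ)/def2-SVP, M06-2X/6-311+G(d,p)//B3LYP-D3(BJ)/def2-SVP raises the barrier, counted from the reactant at its lowest located minimum, by 7.4 kcal/mol; both barriers are in electronic energy in the gas phase. For the second, set against B3LYP-D3(BJ)/def2-SVP, ωB97X-D/def2-TZVP//B3LYP-D3(BJ)/def2-SVP raises the barrier, counted from the reactant at its lowest located minimum, by 10.3 kcal/mol; both barriers are in electronic energy in the gas phase.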